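Student: When a paper quotes a barrier for this cycloaddition, how far does the number depend on the level that is named with it?

Tutor: Begin with the bonds. In `N#C[C:1]1=[CH:2]C[CH:4]=[CH:5]1.C[CH:9]=[O:8]>>C[C@@H:9]1[C@@H:4]2C[C@@H:2]([C:1](C#N)=[CH:5]2)[O:8]1` two new bonds close: C4-C9 forms and C2-O8 forms. Inside the diene `N#C[C:1]1=[CH:2]C[CH:4]=[CH:5]1`, C4-C5 drops to a single bond and C1-C2 drops to a single bond, while C5-C1 rises to a double bond. In the aldehyde `C[CH:9]=[O:8]`, C9-O8 drops to a single bond. The cyano group stays on C1 and the methyl group stays on C9. At the saddle point the reacting atoms form a ring of six atoms, and the approach is exo. The product is the bicycle `C[C@H]1O[C@H]2C[C@@H]1C=C2C#N`.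

What remains open is an energy. How high is the saddle point above the two molecules, and what does each level say about it? A word on bookkeeping comes before any number: barriers are counted from the separated molecules; unless something else is named they are given in electronic energy, in the gas phase, at B3LYP-D3(BJ)/def2-SVP. The saddle point and the minima on both sides were optimised at that level; every other level here is a single point on those geometries.

For the geometry's own level the calculation finds a 19.6 kcal/mol barrier in electronic energy above the separated molecules at B3LYP-D3(BJ)/def2-SVP in the gas phase. The product side comes with a reaction energy in electronic energy between the separate, relaxed molecules of the two sides at B3LYP-D3(BJ)/def2-SVP in the gas phase that comes to -9.4 kcal/mol.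

Now keep the name of the method and exchange the basis set. That yields an 18.4 kcal/mol barrier in electronic energy above the separated molecules at B3LYP-D3(BJ)/6-31G(d)//B3LYP-D3(BJ)/def2-SVP in the gas phase. Against the starting level, in electronic energy in the gas phase, the change from B3LYP-D3(BJ)/def2-SVP to B3LYP-D3(BJ)/6-31G(d)//B3LYP-D3(BJ)/def2-SVP lowers the barrier, counted from the separated molecules, by 1.2 kcal/mol.

Next comes the level whose name lacks the dispersion label. Here the saddle point has a 25.1 kcal/mol barrier in electronic energy above the separated molecules at B3LYP/6-31G(d)//B3LYP-D3(BJ)/def2-SVP in the gas phase. As for the shift, in electronic energy in the gas phase, the change from B3LYP-D3(BJ)/def2-SVP to B3LYP/6-31G(d)//B3LYP-D3(BJ)/def2-SVP raises the barrier, counted from the separated molecules, by 5.5 kcal/mol.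

Two levels with other names are left. What does each give for the same saddle point? One of them shows a 23.2 kcal/mol barrier in electronic energy above the separated molecules at M06-2X/def2-TZVP//B3LYP-D3(BJ)/def2-SVP in the gas phase, and in electronic energy in the gas phase, the change from B3LYP-D3(BJ)/def2-SVP to M06-2X/def2-TZVP//B3LYP-D3(BJ)/def2-SVP raises the barrier, counted from the separated molecules, by 3.6 kcal/mol. Its companion for the product side is a reaction energy in electronic energy between the separate, relaxed molecules of the two sides at M06-2X/def2-TZVP//B3LYP-D3(BJ)/def2-SVP in the gas phase that comes to -10.6 kcal/mol.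

The remaining level has a 24.4 kcal/mol barrier in electronic energy above the separated molecules at ωB97X-D/6-311+G(d,p)//B3LYP-D3(BJ)/def2-SVP in the gas phase. Set beside the geometry's own level, in electronic energy in the gas phase, the change from B3LYP-D3(BJ)/def2-SVP to ωB97X-D/6-311+G(d,p)//B3LYP-D3(BJ)/def2-SVP raises the barrier, counted from the separated molecules, by 4.8 kcal/mol.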